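A: Start with what the forecaster had in hand: the drawn structures and the list of bonds that change, and no number from the calculation. The reaction as drawn is `O=C(c1cc[c:1]([N:3]=[N+:6]=[N-:5])[n:2]c1)C(F)(F)F>>O=C(c1cc[c:1]2[n:3][n:6][n:5][n:2]2c1)C(F)(F)F`

B: Walk me through the left side of that drawing.

A: A six-membered ring holds one nitrogen, N2, and C1 is its neighbour. C1 carries an open chain of three nitrogens, N3, N6 and N5, with N5 at the free end. A trifluoroacetyl group stands on the ring, with one ring carbon between its point of attachment and N2.

B: And the right side?

A: The open chain is gone. The product has a five-membered ring of one carbon and four nitrogens, fused to the six-membered ring. N2-N5 is the new bond. As drawn, from left to right, this step is an azide-tetrazole ring closure.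

B: What did the forecaster make of this with only the drawing to go on?

A: The forecaster pictured N5 swinging toward N2. It reasoned that the lone pair of N2 would be the nucleophilic partner. The forecaster argued that bending the azide should be the main cost of the climb. Disturbing the electrons of the ring should add to that cost.

B: What role did it give the trifluoroacetyl group?

A: The forecaster reasoned that the group would drain electron density from N2. That should raise the barrier somewhat and should move the transition state a little toward the product.

B: And its picture of the transition state?

A: The forecaster expected a long N2-N5 distance, because the bond would have only begun to form. The forecaster judged the transition state to be central, with the bending of the azide partly done.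

B: Then on to the calculation. How high is the climb?

A: One convention comes ahead of the energies: the level is ωB97M-V/def2-TZVP//B3LYP-D3(BJ)/def2-SVP in the gas phase and the energies are given in free energy (low modes after Grimme, 1 atm), unless something else is named; a barrier is counted from the minimum at the reactant end of the path. The ring closure costs a barrier of 20.7 kcal/mol in free energy (low modes after Grimme, 1 atm) above the minimum at the reactant end of the path at ωB97M-V/def2-TZVP//B3LYP-D3(BJ)/def2-SVP in the gas phase. The blind forecast of 22.0 kcal/mol for the barrier in free energy (low modes after Grimme, 1 atm) above the minimum at the reactant end of the path at ωB97M-V/def2-TZVP//B3LYP-D3(BJ)/def2-SVP in the gas phase came out 1.3 kcal/mol too high, which counts as a hit.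

B: What separates the two ends of the path?

A: Across the step the calculation reports a reaction energy in free energy (low modes after Grimme, 1 atm) between the minima at the two ends of the path at ωB97M-V/def2-TZVP//B3LYP-D3(BJ)/def2-SVP in the gas phase that comes to 0.0 kcal/mol.

B: Now the geometry of the saddle point. What about the new bond?

A: The optimised structure has N2-N5 measuring 1.96 Å at the transition state. The forecast of 1.95 Å for N2-N5 came out 0.01 Å too short, which counts as a hit. For comparison, the path ends with N2-N5 measuring 1.36 Å at the product end of the path.

B: Distances are one thing. What about the bonding?

A: A definition comes in here: by bond order is meant the Wiberg bond order in the IAO basis, by charge the IAO charge, at B3LYP-D3(BJ)/def2-SVP. The saddle point carries N2-N5 with a bond order of 0.46 at the transition state, alongside C1-N3 with a bond order of 1.23 and N6-N5 with a bond order of 2.11. N2-N5 has covered 38% of the way to its product bond order.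

B: Where does that place the saddle point on the path?

A: Along the path the bonds change in one stage. The blind forecast that the transition state would be central does not hold: the transition state is early.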